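`F[C:3](=[CH2:4])[CH:9]=[O:1].CO[C:5](OC)=[CH2:6]`

Two new bonds have to be made, C4-C5 and O1-C6, and four bonds already present have to change, as this drawing of the step lays out: `F[C:3](=[CH2:4])[CH:9]=[O:1].CO[C:5](OC)=[CH2:6]>>CO[C:5]1(OC)[CH2:4][C:3](F)=[CH:9][O:1][CH2:6]1`. As drawn, from left to right, this step is a hetero-Diels-Alder reaction of a heterodiene with an alkene.

The heterodiene is `[CH2:4]=[C:3](F)[CH:9]=[O:1]`, a chain of four atoms, O1, C9, C3 and C4, with a carbon-oxygen double bond at one end, a carbon-carbon double bond at the other, and the single bond C3-C9 between them. The alkene is `[CH2:6]=[C:5](OC)OC`, with its double bond between C5 and C6. All three molecules are neutral as drawn.

C4-C5 forms between the methylene end of the heterodiene and the alkene carbon that carries the two oxygens. O1-C6 forms between the aldehyde oxygen and the methylene end of the alkene. No bond breaks altogether. C9-O1 drops to a single bond, so the aldehyde group is gone from the product. C4-C3 drops to a single bond, and C5-C6 drops to a single bond as well. C3-C9 rises to a double bond, the one carbon-carbon double bond in the product.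

Now the groups at the reacting atoms. C3 stands next to C4 and carries a fluorine atom, which stays on C3 in the product, on a carbon of the new double bond. C9 stands next to O1 and carries one hydrogen. C4 and C6 each carry two hydrogens and nothing else beyond their carbon neighbour. C5 carries two methoxy groups, and both stay there, so in the product C5 is bonded to two oxygens and two ring carbons.

The product is a six-membered ring holding one oxygen atom. Read round the ring, the atoms run C5, C4, C3, C9, O1, C6, and C6 is bonded back to C5.

A bond's progress is the share made of its change in Wiberg bond order from end to end of the path; the energies, electronic, in the gas phase, at B3LYP-D3(BJ)/def2-SVP, count from the complex of the two partners. 36.8 kcal/mol up to the saddle point, -13.5 kcal/mol from end to end of the path. The saddle point in numbers: C4-C5 2.09 Å (bond order 0.43) and O1-C6 1.99 Å (bond order 0.43). The 165 steps of its class, computed alike, have a median of 35% for how far the two forming bonds have come at the saddle point, and eight of ten lie between 28% and 42%; here it is 45% on the mean: this step lies over the upper end of that span. Halved at the median of their reaction energies, -29.0 kcal/mol, these steps show a median of 30% at the saddle points of the more downhill half and of 39% in the other half: in this class the bonds have come less far at the saddle points of the more downhill steps; this step is of the less downhill half. Its class beside two others computed alike, in the order of their median reaction energies; each gives that median and the median of how far the bonds have come at the saddle points: 196 steps of the kind a retro-Diels-Alder loss of dinitrogen from the bicyclic adduct of an azine and an alkene: -35.2 kcal/mol, 39%; this step's own class, 165 steps: -29.0 kcal/mol, 35%; 143 steps of the kind a [2+2] cycloreversion of a beta-lactone to a ketene and a carbonyl compound: +25.4 kcal/mol, 62%. Of every 100 steps of this step's class 63 have the bond in C4-C5's place further along at the saddle point, 0 the one in O1-C6's place, and in 37 the two are level or no call can be made; for this step no call can be made. In this step's class the bonds have come within 7 points of the class's median in eight of ten or more of the steps: so much to allow for on a next step of the class; less far the more downhill that next step is.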